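How do I read this step from its structures, and how far can I trust its barrier when I meet another step of the same kind?

Start with the groups on and next to the reacting atoms in `[H]/N=[C:6](\C)[CH:3](C)[C:7](N)=[O:2]>>[H]/N=[C:6](\C)[O:2]/[C:7](N)=[CH:3]\C`. On the left stands one open-chain molecule, and its centre is C3, a saturated carbon that bears one hydrogen and one methyl group. C3 has two further neighbours, C6 and C7. C6 is an imine carbon: it carries a methyl group and a double bond to a nitrogen, and that nitrogen bears a hydrogen. C7 is the carbonyl carbon of a primary amide: it carries an amino group and a double bond to O2.

Steps of two public data sets, computed anew, with the same pattern of forming, breaking and order-changing bonds between the same elements make up its class.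

Now follow the atoms through this one molecule, since nothing else takes part and the product has the same composition. C6 and C7 are not bonded to each other; they are neighbours across C3. O2 and C6 are also unbonded in the reactant, and they stand three bonds apart along the chain through C7 and C3. In the step, C3-C6 breaks and C6-O2 forms, so the imine unit leaves carbon and settles on oxygen. C7-O2 drops to a single bond, and C3-C7 rises to a double bond. At the transition state the reacting atoms C3, C6, C7 and O2 form a ring of four atoms. The bonds to both nitrogens, to both methyl groups and to the hydrogen on C3 stay as drawn. What is new in the product is the oxygen bridge between C6 and C7, and the carbon-carbon double bond from C7, with its amino group, to C3, with its methyl group and hydrogen.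

Electronic energies in the gas phase, barriers from the minimum at the reactant end of the path; both levels on geometries from B3LYP-D3(BJ)/def2-SVP.

Between B3LYP/def2-SVP and B3LYP-D3(BJ)/def2-SVP this step's barrier moves by +0.3 kcal/mol: from 69.4 kcal/mol to 69.7 kcal/mol.

Among the 241 steps of its class computed alike the median move is +0.3 kcal/mol; between -0.4 kcal/mol and +0.7 kcal/mol lie eight of ten: this step lies inside that span.

A small median move, +0.3 kcal/mol: what counts on a next step of this class computed alike is the allowance, 0.7 kcal/mol around the barrier at B3LYP/def2-SVP with the median added: it held in eight of ten or more of these steps.

For this step the sum is 69.7 kcal/mol and the barrier at B3LYP-D3(BJ)/def2-SVP 69.7 kcal/mol: 0.0 kcal/mol apart, within the allowance; taken as it is, the barrier at B3LYP/def2-SVP misses that at B3LYP-D3(BJ)/def2-SVP by 0.3 kcal/mol; this step is itself among the 241 steps counted.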